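Which bonds have to be made and broken in `C/[N+:6]([CH2-:2])=[CH:4]\C#N.C/[CH:1]=[CH:3]/C=O>>C[N:6]1[CH2:2][C@H:3](C=O)[C@@H:1](C)[C@H:4]1C#N`, and what barrier does the calculation give for this step? The step drawn here, read from left to right, is a 1,3-dipolar cycloaddition of an azomethine ylide to an alkene.

Two bonds have to be made, C4-C1 and C2-C3, and no bond is broken outright; C1-C3 drops to a single bond. One molecule is the azomethine ylide, a chain of the three atoms C2, N6 and C4. N6 carries the positive formal charge, a methyl group, a single bond to C2 and a double bond to C4. C2 is a methylene end with the negative formal charge and two hydrogens. C4 bears one hydrogen and the cyano group. The other molecule is an unsaturated aldehyde of four carbons. Its double bond joins C1 and C3, the two atoms that the ends of the ylide reach. C1 bears one hydrogen and a methyl group; C3 bears one hydrogen and the formyl group, and these two groups stand trans across the double bond as drawn. The labels pair the ends: C4, the carbon with the cyano group, bonds to C1, the carbon with the methyl group, and the methylene end C2 bonds to C3, the carbon with the formyl group. The product is a pyrrolidine, a new five-membered ring of N6, C2, C3, C1 and C4, with both formal charges gone and N6 a neutral nitrogen with three single bonds, one of them to its methyl group. The transition state of this step has the exo shape, and in it the aldehyde's carbonyl group is s-cis to the reacting double bond C1-C3.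

Gas phase, electronic energies, barriers from the complex of the two partners; the geometries come from B3LYP-D3(BJ)/def2-SVP. Counted from the separated molecules this step's barrier at B3LYP-D3(BJ)/def2-SVP is negative, -6.2 kcal/mol: the two first bind to a complex 9.8 kcal/mol below them, and the saddle point still lies below where they started; so the barriers here count from that complex. Keep basis-set superposition in mind: with a double-zeta basis, partners that sit close use each other's basis functions, so the complex and the saddle point both come out a few kcal/mol too low relative to the separated molecules. This step's barrier reads 3.6 kcal/mol at B3LYP-D3(BJ)/def2-SVP and 4.6 kcal/mol at B3LYP-D3(BJ)/def2-TZVP, a move by +1.0 kcal/mol. The class's own record, 308 steps computed alike: a median move of +1.4 kcal/mol, eight of ten from +0.8 kcal/mol to +1.9 kcal/mol: this step lies inside that span. For a next step of this class computed alike: add the class's median to the barrier at B3LYP-D3(BJ)/def2-SVP and allow for 0.6 kcal/mol: in eight of ten or more of these steps the sum lay that near the barrier at B3LYP-D3(BJ)/def2-TZVP. For this step too the sum came within the allowance: 5.0 kcal/mol, 0.4 kcal/mol from its barrier at B3LYP-D3(BJ)/def2-TZVP; taken as it is, the barrier at B3LYP-D3(BJ)/def2-SVP misses that at B3LYP-D3(BJ)/def2-TZVP by 1.0 kcal/mol; this step is one of the 308 steps counted.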